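Take the step as drawn: `c1(F)cnc(n[c:1]1[O-:8])-c1nn(Cc2ccccc2F)c(C#N)c1.C(=C)[CH2:5][Br:4]>>C(n1c(C#N)cc(n1)-c1n[c:1](c(cn1)F)[O:8][CH2:5]C=C)c1c(cccc1)F.[Br-:4]`. Which groups sit at the reacting atoms? O8 carries the formal negative charge and is bonded to C1, a ring carbon whose ring neighbours are a nitrogen and the carbon bearing fluorine. C5 is a methylene carbon that bears Br4 and a vinyl group. Between the two sides of the drawing, O8-C5 forms and C5-Br4 breaks, and Br4 appears as bromide. The step is a substitution of halide by an aryloxide.

What has to be known before anyone quotes a barrier for this step? Which kind of energy is meant, and from what zero? How far do the answers differ?

A barrier needs its terms named: the zero is the separated molecules, in gas-phase electronic energy, except where stated. A neural network potential named OrbMol v2 yielded both energies and geometries. Where, in those terms, does the saddle point stand? The calculation places it at a barrier of 4.1 kcal/mol in electronic energy above the separate molecules. The barrier comes from a single starting conformer.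

Does that height stay put when the kind of energy changes? The next kind to ask about is free energy. The treatment of low modes after Grimme gives each vibration an entropy between that of a harmonic oscillator and that of a free rotor, the softer the vibration the closer to the rotor, and leaves zero-point energy and enthalpy harmonic. In free energy (298 K, 1 atm, low modes treated after Grimme), the barrier from the separate molecules lies 13.7 kcal/mol higher than in electronic energy. The saddle point then stands at a barrier of 17.8 kcal/mol in free energy above the separate molecules.

And the zero? The two reactants can be counted apart, or held in contact as a pair. For the pair, the saddle point stands at a barrier of 14.8 kcal/mol in electronic energy above the complex of both partners. How far apart do the two zeros lie? From the complex of the two partners the electronic barrier is 10.7 kcal/mol higher than from the isolated molecules. In the other kind of energy, the pair gives a barrier of 15.9 kcal/mol in free energy above the complex of the two partners. The potential stands in for ωB97M-V/def2-TZVPD.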